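The bonds to make and break, with labels as in `[N-:9]=[N+:3]=[O:8].FC(F)C[C:2]#[CH:5]>>FC(F)C[c:2]1[o:8][n:3][n:9][cH:5]1`. The step drawn here, read from left to right, is a 1,3-dipolar cycloaddition of nitrous oxide to an alkyne. Two bonds form, O8-C2 and N9-C5, both new on the product side. No pair of atoms comes apart: the double bonds O8-N3 and N3-N9 of nitrous oxide and the triple bond C2-C5 of the alkyne stand in the product as ring bonds. On the left, nitrous oxide is a chain of three atoms, N9, N3 and O8, with a formal minus on N9 and a formal plus on N3. Beside it is a terminal alkyne: C5 carries a hydrogen and C2 carries a methylene, joined in turn to a carbon with two fluorines and one hydrogen. On the right stands one molecule with no formal charges, a five-membered ring of C2, O8, N3, N9 and C5, with the hydrogen on C5 and the fluorinated chain on C2. The two levels differ in how the energy is computed, not in the structures: the geometries are those of B3LYP-D3(BJ)/def2-SVP; all energies are electronic energies in the gas phase; by reaction energy is meant the difference between the separate, relaxed molecules of the two sides. For this step the calculation gives a reaction energy of -45.7 kcal/mol at B3LYP-D3(BJ)/def2-SVP and of -39.6 kcal/mol at B3LYP-D3(BJ)/def2-TZVP; that is a shift of +6.1 kcal/mol. Within the class, over 119 counted steps, the shift has its median at +5.8 kcal/mol; +5.3 kcal/mol to +6.3 kcal/mol holds eight of ten; among those counted, this step lies inside that span. For a further step of this class, add 5.8 kcal/mol to its reaction energy at B3LYP-D3(BJ)/def2-SVP to estimate the one at B3LYP-D3(BJ)/def2-TZVP, with a margin of 0.5 kcal/mol, that span's farthest reach from its median; that margin is on the change of level alone. This step by the rule: -45.7 kcal/mol plus 5.8 kcal/mol comes to -39.9 kcal/mol, against -39.6 kcal/mol at B3LYP-D3(BJ)/def2-TZVP, a gap of 0.3 kcal/mol, inside the margin; if the 5.8 kcal/mol is left out, the gap comes to 6.1 kcal/mol.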